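The bonds that have to be made in `C[C:8](C)=[S+:7][O-:2].C[C:9]#[C:5]c1ccccc1>>C[C:8]1(C)[S:7][O:2][C:5](c2ccccc2)=[C:9]1C` are C8-C9 and O2-C5, and no bond breaks outright. C8-S7 drops to a single bond and C9-C5 drops to a double bond.

One reactant is a chain of three atoms, C8, S7 and O2. A double bond joins C8 to S7, S7 bears a formal positive charge and O2 bears a formal negative charge, and these two charges cancel across the chain. C8 carries two methyl groups and forms the carbon end of the chain, while O2 forms the oxygen end. The other reactant is an alkyne. Its triple bond joins C9, which bears a methyl group, to C5, which bears a phenyl ring.

Each end of the chain has to bond to one alkyne carbon, and the labels say which: C8 pairs with C9, and O2 pairs with C5. The carbon with two methyl groups thus becomes bonded to the carbon with one, and the oxygen becomes bonded to the carbon with the phenyl ring. The opposite pairing of the ends is no part of this step.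

The two alkyne carbons are neighbours, so the two new bonds close a ring. Walking round the product from C8 leads through S7, O2, C5 and C9 and back to C8, which makes a ring of five atoms. In this ring C8 has four single bonds: to S7, to C9 and to its two methyl groups. The remaining double bond lies between C5 and C9, and neither S7 nor O2 bears a formal charge.

All of this happens in one step, through one saddle point, where the reacting atoms form a ring of five atoms. How high is that saddle point?

No structure was relaxed in a solvent: each number there rests on single points at the gas-phase geometries and is set against the gas phase; energies are electronic, at B3LYP-D3(BJ)/def2-SVP, the barrier counted from the complex of the two partners; 0.5 kcal/mol or less counts as about the same.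

The calculation gives a barrier of 26.1 kcal/mol in the gas phase.

In acetonitrile the conductor-like model raises the barrier by 0.4 kcal/mol and SMD raises it by 0.4 kcal/mol: both count as about the same as in the gas phase.

In toluene the conductor-like model raises the barrier by 0.3 kcal/mol and SMD raises it by 0.4 kcal/mol: both count as about the same as in the gas phase.

In the conductor-like model the barrier comes out about the same in acetonitrile and in toluene: 0.1 kcal/mol apart.

Charges are IAO charges.

The labelled atoms are C8, S7 and O2 of the three-atom chain and C5 and C9 of the alkyne: at them C8-C9 and O2-C5 form, C8-S7 drops to a single bond and C9-C5 drops to a double bond.

Signs aside, the labelled atoms bear 0.35 e less charge at the transition state than at the reactant end of the path.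

Of every 100 steps computed alike whose labelled atoms bear over 0.10 e less charge, signs aside, at the transition state, acetonitrile in the conductor-like model lowers the barrier in 31, leaves it about the same in 35 and raises it in 34: this step is one of the 35 with about the same barrier; in SMD acetonitrile leaves this step's barrier about the same.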